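`C[CH2:9][OH:4].CC(C)OC[CH:1]=[O:6]`

C9 carries a methyl group, the hydroxyl oxygen O4 with its H4, and two hydrogens, one of them H9. C1 is an aldehyde carbon, double-bonded to O6, and its neighbour is a methylene linked through an ether oxygen to an isopropyl group. The step as drawn: `C[CH2:9][OH:4].CC(C)OC[CH:1]=[O:6]>>C[CH:9]=[O:4].CC(C)OC[CH2:1][OH:6]`. The step drawn here, read from left to right, is an uncatalysed transfer of two hydrogens from an alcohol to a carbonyl group.

Reading the bonds: H9-C9 breaks and H9-C1 forms; O4-H4 breaks and H4-O6 forms. C9-O4 rises to a double bond and C1-O6 drops to a single bond. The alcohol on the left ends as an aldehyde, and the aldehyde ends as an alcohol.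

The forecaster pictured both hydrogens moving in one concerted motion. It reasoned that H9 would go over with hydride character and H4 as a proton. The forecaster judged such a double transfer demanding with no metal or acid to hold the partners together. It expected the carbon-hydrogen bond at C9 to stretch a long way while C1 pyramidalised. The forecaster thought the alkoxymethyl group would make C1 more willing to accept the hydrogen, and that the methyl group on C9 would make H9 readier to leave. It expected those two groups to trim the climb a little.

For the overall energy the forecaster reasoned that one carbon-hydrogen and hydroxyl pair would be traded for another. That swap should come close to even. It expected the alkoxymethyl group to destabilise the starting aldehyde more than the alcohol. It reasoned that the product could gain an internal contact from H4 to the ether oxygen. The forecaster concluded that the step would run mildly downhill.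

Now the height of the saddle point. The level is ωB97M-V/def2-TZVP//B3LYP-D3(BJ)/def2-SVP in the gas phase, the energies are given in electronic energy and a barrier is counted from the separated molecules, unless something else is named. The calculation gives a 25.6 kcal/mol barrier above the separated molecules, in electronic energy at ωB97M-V/def2-TZVP//B3LYP-D3(BJ)/def2-SVP in the gas phase. The blind forecast of 34.0 kcal/mol for the barrier in electronic energy above the separated molecules at ωB97M-V/def2-TZVP//B3LYP-D3(BJ)/def2-SVP in the gas phase lies 8.4 kcal/mol over the calculated value.

Another zero is the complex that the two partners form. From there the same saddle point comes with a 33.0 kcal/mol barrier above the complex of the two partners, in electronic energy at ωB97M-V/def2-TZVP//B3LYP-D3(BJ)/def2-SVP in the gas phase. How far apart do the two zeros lie? Counted from the complex of the two partners the barrier in electronic energy at B3LYP-D3(BJ)/def2-SVP in the gas phase is 11.3 kcal/mol higher than counted from the separated molecules. One caution: in a basis of this size each partner borrows the other's basis functions once the two are close, which lowers the complex and the transition state by a few kcal/mol against the separated molecules (basis-set superposition).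

Now the level of theory. Level after level on the same structures (the saddle point and the minima on both sides, from B3LYP-D3(BJ)/def2-SVP), the barrier in electronic energy above the separated molecules in the gas phase reads 16.9 kcal/mol at B3LYP-D3(BJ)/def2-SVP, 21.9 kcal/mol at B3LYP-D3(BJ)/def2-TZVP, 14.4 kcal/mol at PBE0-D3(BJ)/def2-SVP, 18.4 kcal/mol at PBE0-D3(BJ)/def2-TZVP and 25.6 kcal/mol at ωB97M-V/def2-TZVP. The shifts below all start from the geometry's own level. From B3LYP-D3(BJ)/def2-SVP to B3LYP-D3(BJ)/def2-TZVP//B3LYP-D3(BJ)/def2-SVP the barrier, counted from the separated molecules, rises by 5.0 kcal/mol; both barriers are in electronic energy in the gas phase. Swapping the functional alone, from B3LYP-D3(BJ)/def2-SVP to PBE0-D3(BJ)/def2-SVP//B3LYP-D3(BJ)/def2-SVP the barrier, counted from the separated molecules, falls by 2.5 kcal/mol; both barriers are in electronic energy in the gas phase. Swapping functional and basis, from B3LYP-D3(BJ)/def2-SVP to PBE0-D3(BJ)/def2-TZVP//B3LYP-D3(BJ)/def2-SVP the barrier, counted from the separated molecules, rises by 1.5 kcal/mol; both barriers are in electronic energy in the gas phase.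

Where does the step lead? The step ends with a reaction energy of -1.8 kcal/mol between the minima at the two ends of the path, in electronic energy at ωB97M-V/def2-TZVP//B3LYP-D3(BJ)/def2-SVP in the gas phase. The geometry's own level shows a reaction energy of -1.9 kcal/mol between the minima at the two ends of the path, in electronic energy at B3LYP-D3(BJ)/def2-SVP in the gas phase. The separate molecules give a reaction energy of -4.9 kcal/mol between the separate, relaxed molecules of the two sides, in electronic energy at ωB97M-V/def2-TZVP//B3LYP-D3(BJ)/def2-SVP in the gas phase. The blind forecast of -4.0 kcal/mol for the reaction energy in electronic energy between the separate, relaxed molecules of the two sides at ωB97M-V/def2-TZVP//B3LYP-D3(BJ)/def2-SVP in the gas phase lies 0.9 kcal/mol over the calculated value and counts as a hit.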